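Start with the two imines as drawn, `CCC[N:4]=[C:2](C)C` and `C[C:2](C)=[N:4]c1c(F)c(F)c(F)c(F)c1F`. Both have two methyl groups on C2, and they differ in the group on N4: propyl in one, pentafluorophenyl in the other. Methanol, `CO`, is the reagent in both. For the propyl member the step is drawn as `[CH3:7][OH:3].CCC[N:4]=[C:2](C)C>>[CH2:7]=[O:3].CCC[NH:4][CH:2](C)C`. Reading the labels, H7 moves from C7 to C2 and H3 moves from O3 to N4, in the same step. C2-N4 drops to a single bond, C7-O3 rises to a double bond, and `[CH2:7]=[O:3]` is left behind. The changed group sits directly on N4, which receives H3, and N4 is bonded to C2, which receives H7.

The forecaster reasoned that a propyl group would push electron density toward N4 and C2, and that C2 would then be a poorer hydride acceptor. A pentafluorophenyl group should pull density away from both atoms, and C2 should then take the hydride more readily. The forecaster assumed that the hydride motion would be the more demanding of the two. The proton would have a harder time reaching the less basic N4, but the forecaster judged that the electrophilic carbon would control the barrier. The forecaster expected the pentafluorophenyl member to have the lower barrier, and it guessed a size for the gap.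

Throughout, energies are given in electronic energy at ωB97M-V/def2-TZVP//B3LYP-D3(BJ)/def2-SVP in the gas phase, unless something else is named, and a barrier is counted from the separated molecules. The blind forecast that the pentafluorophenyl member would have the lower barrier does not hold: the barrier in electronic energy above the separated molecules at ωB97M-V/def2-TZVP//B3LYP-D3(BJ)/def2-SVP in the gas phase for the pentafluorophenyl member, 34.8 kcal/mol, is higher than that for the propyl member, 28.6 kcal/mol. On the gap between the two members, the blind forecast of 3.0 kcal/mol for the gap by which the pentafluorophenyl member would lie below the other, both barriers taken in electronic energy above the separated molecules at ωB97M-V/def2-TZVP//B3LYP-D3(BJ)/def2-SVP in the gas phase, came out 9.2 kcal/mol too large. In the calculation, the barrier in electronic energy above the separated molecules at ωB97M-V/def2-TZVP//B3LYP-D3(BJ)/def2-SVP in the gas phase of the propyl member lies 6.2 kcal/mol below that of the pentafluorophenyl member.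

Now for the two transition states. The charges are IAO charges and the bond orders are of Wiberg's kind, in the IAO basis, at B3LYP-D3(BJ)/def2-SVP. The transition state is central in both members. The group stands on N4, and the bond to look at next is H3-N4. Here, the share of its change in bond order that H3-N4 has made at the transition state of the propyl member, 72%, is larger than that at the transition state of the pentafluorophenyl member, 65%. H3 also has its bond to O3 to consider, and for that bond the share of its change in bond order that O3-H3 has made at the transition state of the pentafluorophenyl member, 65%, is smaller than that at the transition state of the propyl member, 73%. Each member can then be read on its own for the proton's two bonds: O3-H3 and H3-N4 are about equally far along at the transition state of the propyl member, and at the transition state of the pentafluorophenyl member, O3-H3 and H3-N4 are about equally far along. Turning to H7, H3-N4 is further along than H7-C2 at the transition state of the propyl member, and at the transition state of the pentafluorophenyl member, H7-C2 is less advanced than H3-N4. The two bonds of H7 can be set against each other as well: at the transition state of the propyl member, H7-C7 and H7-C2 are about equally far along, and at the transition state of the pentafluorophenyl member, H7-C7 and H7-C2 are about equally far along. Across the pair, the two members are about the same in the share of its change in bond order that H7-C2 has made, the share of its change in bond order that H7-C7 has made, the charge on H7, the charge on C7, the charge on H3, the charge on C2 and the charge on N4, all at the transition state.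

As for where the step ends, the reaction energy in electronic energy between the separate, relaxed molecules of the two sides at ωB97M-V/def2-TZVP//B3LYP-D3(BJ)/def2-SVP in the gas phase for the pentafluorophenyl member, 0.6 kcal/mol, is lower than that for the propyl member, 2.2 kcal/mol.

That leaves O3, where the charge on O3 at the transition state of the pentafluorophenyl member, -0.51 e, is more positive than that at the transition state of the propyl member, -0.55 e. Does the charge on O3 go along with the barrier here?

In this pair the lower barrier in electronic energy above the separated molecules at ωB97M-V/def2-TZVP//B3LYP-D3(BJ)/def2-SVP in the gas phase goes with the more negative charge on O3 at the transition state.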